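`C/[C:6]([CH3:2])=[CH:9]/[CH-:3][N+:4]#[C:5]c1ccccc1`

One bond has to be made and one has to be broken: H2-C5 forms and H2-C2 breaks, so H2 leaves a methyl carbon and ends up on the carbon that carries the phenyl ring. The reaction as drawn is `C/[C:6]([CH3:2])=[CH:9]/[CH-:3][N+:4]#[C:5]c1ccccc1>>C[C:6](=[CH2:2])/[CH:9]=[CH:3]\[N:4]=[CH:5]\c1ccccc1`. The step drawn here, read from left to right, is a [1,6] shift of hydrogen from a methyl group, cis to the dipole on the far carbon of the vinyl group, to the nitrile carbon of a C-vinyl nitrile ylide, giving a 2-azatriene.

Reading the left side atom by atom, C6 carries two methyl groups, one of them C2, and is double-bonded to C9. C9 is joined to C3, which bears the formal negative charge. C3 is joined to N4, which bears the formal positive charge, and N4 is triple-bonded to C5, which holds the phenyl ring. The six atoms C2, C6, C9, C3, N4 and C5 thus form an open chain, and H2 has to pass from one end of that chain to the other. The right side carries no formal charges. There C5 holds the former H2 and the phenyl ring and is double-bonded to N4, while C6 keeps its remaining methyl group. Three carbon-carbon bonds of the chain are drawn differently on the two sides: C2-C6 rises to a double bond, C9-C3 rises to a double bond and C6-C9 drops to a single bond.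

Throughout, unless something else is named, barriers are counted from the minimum at the reactant end of the path and given in electronic energy, in the gas phase, at B3LYP-D3(BJ)/def2-SVP. For the bonds, the bond orders are of Wiberg's kind, in the IAO basis and the charges are IAO charges. The two bonds to look at along the path are H2-C5 and H2-C2: at 1% of the stretch of the path in which the bonds change, the electronic energy at B3LYP-D3(BJ)/def2-SVP in the gas phase is 4.3 kcal/mol above the minimum at the reactant end of the path, with H2-C5 at 2.11 Å (bond order 0.05), H2-C2 at 1.11 Å (0.90).

Where does the transition state lie? The transition state lies at 62% of the stretch of the path in which the bonds change. How high is the barrier? The calculation gives a 10.5 kcal/mol barrier at B3LYP-D3(BJ)/def2-SVP in the gas phase, in electronic energy, above the minimum at the reactant end of the path. Beside it stands a 13.7 kcal/mol barrier at ωB97M-V/def2-TZVP//B3LYP-D3(BJ)/def2-SVP in the gas phase, in electronic energy, above the minimum at the reactant end of the path. How far have H2-C5 and H2-C2 changed at the transition state? At the transition state the two forming and breaking bonds stand, on average, at 42% of their change in bond order; under 40% counts as early and over 60% as late, so it is central; the per cent of the stretch measures something else, the place on the way. Along the path the bonds change in one stage.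

The next atoms to look at are H2, C5 and C2, the hydrogen now bound to the carbon that carries the phenyl ring: at 95% of the stretch of the path in which the bonds change, the electronic energy at B3LYP-D3(BJ)/def2-SVP in the gas phase is 4.5 kcal/mol below the minimum at the reactant end of the path, with H2-C5 at 1.10 Å (bond order 0.86), H2-C2 at 1.95 Å (0.05). From the point at 95% of that stretch the energy has 14.0 kcal/mol yet to fall to the minimum at the product end of the path. The step has a -18.5 kcal/mol reaction energy at B3LYP-D3(BJ)/def2-SVP in the gas phase, in electronic energy, between the minima at the two ends of the path.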